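The bonds to be made and broken are named by the atom labels of the reaction as drawn: `O=c1o[cH:4][cH:2][cH:8][cH:1]1.COC(=O)[C:6](NC(C)=O)=[CH2:3]>>COC(=O)[C@@:6]1(NC(C)=O)[C@@H:1]2C(=O)O[C@@H:4]([CH:2]=[CH:8]2)[CH2:3]1`. The step drawn here, read from left to right, is a Diels-Alder reaction of a 2-pyrone with an alkene.

The pyrone is a six-membered ring of five carbons and one oxygen. Its ring oxygen is bonded on one side to the carbonyl carbon and on the other to C4, and C1 stands next to the carbonyl carbon. Written with localised bonds, the ring has double bonds at C1-C8 and C2-C4, linked by the single bond C8-C2. C1, C8, C2 and C4 each bear one hydrogen. In the alkene, C6 and C3 are joined by a double bond. C3 is a methylene end with two hydrogens. C6 bears no hydrogen: it carries a methyl ester group and an acetamido group, the latter attached through its nitrogen, which also holds one hydrogen and an acetyl group.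

Two bonds form, both between the two molecules. C1-C6 joins the ring carbon next to the carbonyl carbon to the substituted alkene carbon, and C4-C3 joins the ring carbon next to the ring oxygen to the methylene end. No bond breaks in the step as drawn, and four bonds change order. C6-C3 drops to a single bond. C1-C8 and C2-C4 each drop to a single bond, and C8-C2 rises to a double bond.

New in the product is a six-membered carbon ring through C1, C8, C2, C4, C3 and C6. C1 and C4 are now bridgeheads, each with one hydrogen, linked by three two-atom bridges: C8 and C2, the carbonyl carbon and ring oxygen, and C6 and C3. C6 now bears four groups and no hydrogen, and C3 is a methylene group between C6 and C4.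

B3LYP-D3(BJ)/def2-SVP for energies, geometries and harmonic frequencies alike, ideal gases at 298.15 K and 1 atm each; in this class two molecules meet at the saddle point, and barriers count from the separated molecules. A Gibbs free energy of activation adds to the electronic barrier the changes in zero-point energy, thermal enthalpy and, times minus the temperature, entropy. 8.3 kcal/mol in electronic energy, 24.2 kcal/mol in free energy: a correction of +15.9 kcal/mol. The entropy term alone comes to +15.3 kcal/mol: at the saddle point two molecules move as one unit, and free motion has turned into vibration. Over 34 counted reactions of the class: a median of +15.5 kcal/mol, +14.8 kcal/mol to +16.1 kcal/mol for four in five; here it lies inside that range. For a further reaction of the class: its electronic barrier plus 15.5 kcal/mol, margin 0.7 kcal/mol: enough in at least four of five counted reactions. Here: 8.3 kcal/mol plus 15.5 kcal/mol makes 23.8 kcal/mol, against 24.2 kcal/mol computed: 0.4 kcal/mol apart, inside the margin. This step's electronic barrier is better taken from ωB97M-V/def2-TZVP, which on the same geometries gives 17.1 kcal/mol.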